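`N#C[C:9]1=[C:1](C#N)[C@@H:5]2[CH2:7][CH2:11][C@H:4]1[CH:3]=[C:8]2c1ncco1>>N#C[c:9]1[c:1](C#N)[cH:5][c:8](-c2ncco2)[cH:3][cH:4]1.[CH2:7]=[CH2:11]`

`N#C[C:9]1=[C:1](C#N)[C@H:5]2[CH2:7][CH2:11][C@@H:4]1[CH:3]=[C:8]2c1ccccc1>>N#C[c:9]1[c:1](C#N)[cH:5][c:8](-c2ccccc2)[cH:3][cH:4]1.[CH2:7]=[CH2:11]`

The pair shown is made of two reactions of a single class: each time, from left to right as drawn, a retro-Diels-Alder loss of an alkene from a bicyclooctadiene to an arene.

The single change between the two structures is the group on C8: the oxazol-2-yl member carries an oxazol-2-yl ring there, the phenyl member a phenyl ring. On the left-hand side of each reaction stands one bicyclic molecule. Its six-membered ring runs C1, C9, C4, C3, C8, C5; C4 and C5 are the bridgeheads, and the two-carbon bridge C7-C11 spans them. C1 and C9 each bear a cyano group. On the right-hand side stand two molecules: ethene, made of C7 and C11, and a benzene ring built from C1, C9, C4, C3, C8 and C5, which bears both cyano groups and the group on C8. The same bonds change in both members. C5-C7 and C4-C11 break, and they are gone from the right-hand side. C7-C11 rises to a double bond. C5-C1, C5-C8, C9-C4 and C4-C3, drawn single on the left-hand side, gain double-bond character in the benzene ring; C1-C9 and C3-C8, drawn double on the left-hand side, are bonds of that ring on the right-hand side. The group is bonded to C8 on both sides. C8 is an atom of the bonds C5-C8 and C3-C8, and it stands next to C5, which loses its bond to C7; C4, which loses its bond to C11, is further off, with C3 between it and C8. On the right-hand side the group stands on the ring position opposite C9.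

Which member has the lower, that is the more negative, reaction energy is said only for differences above 1.0 kcal/mol; either member's reaction energy is a difference between the separate, relaxed molecules of the two sides: right-hand side less left-hand side; neither the kind of energy nor the medium changes: each number is an electronic reaction energy in the gas phase; the same structures, those optimised at B3LYP-D3(BJ)/def2-SVP, are used at both levels.

Taken at B3LYP-D3(BJ)/def2-SVP, the reaction energy is 5.1 kcal/mol in the oxazol-2-yl member's case and 4.3 kcal/mol in the phenyl member's: a difference of 0.8 kcal/mol, too close to call.

At ωB97M-V/def2-TZVP the reaction energy of the oxazol-2-yl member is 7.7 kcal/mol and that of the phenyl member 6.6 kcal/mol; the two differ by 1.1 kcal/mol, with the phenyl member the lower.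

The difference, the phenyl member's reaction energy less the oxazol-2-yl member's, is what a formal exchange would cost or give: the phenyl member's reaction forwards together with the oxazol-2-yl member's backwards.

Between B3LYP-D3(BJ)/def2-SVP and ωB97M-V/def2-TZVP the shifts in reaction energy are +2.6 kcal/mol for the oxazol-2-yl member, +2.3 kcal/mol for the phenyl member; the difference between the two changes by 0.3 kcal/mol, from -0.8 kcal/mol to -1.1 kcal/mol.

For 130 counted pairs from 110 reactions of the class, signs aside, the median is 4.4 kcal/mol for a reaction energy's shift and 0.3 kcal/mol for a difference's change, and 0.8 kcal/mol bounds the change in eight pairs out of ten; 70 pairs can be ranked at B3LYP-D3(BJ)/def2-SVP, and at ωB97M-V/def2-TZVP the ranking is unchanged in 57, reversed in none and lost, as too close, in 13; this pair is one of the pairs counted for the class.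

For a pair of the class that was not counted, the difference at B3LYP-D3(BJ)/def2-SVP is kept as the estimate at ωB97M-V/def2-TZVP, with 0.8 kcal/mol either way covering eight cases out of ten; the lower member stays the lower in 57 of 70 pairs that can be ranked; single reaction energies are shifted at least twice as much, 4.4 kcal/mol against 0.3 kcal/mol in the median; the accuracy of either level is not what these counts test.

This pair: a change of 0.3 kcal/mol in the difference, within the 0.8 kcal/mol that covers eight pairs in ten; no ranking can be given at B3LYP-D3(BJ)/def2-SVP; at ωB97M-V/def2-TZVP the phenyl member is the lower.

How often such an estimate holds was counted on some computed cases of the class; for further cases it may hold less often.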